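The forecaster thought first of the two molecules on each side of the arrow and of what had to pass between them. With labels on the reacting atoms, the reaction is `[BH3-:3][NH3+:1].COC[C:9](c1ccc(Cl)cc1)=[O:6]>>[BH2:3][NH2:1].COC[C@@H:9](c1ccc(Cl)cc1)[OH:6]`.

As drawn, from left to right, this step is a transfer of two hydrogens from an amine borane to a carbonyl group.

Partner A is `[BH3-:3][NH3+:1]`, which bears N1, H3, B3 and H1, and partner B is `COC[C:9](=[O:6])c1ccc(Cl)cc1`, which bears O6 and C9.

Read off the drawing, B3 is joined to N1, B3 carries H3 and N1 carries H1. In the ketone, C9 carries O6, a para-chlorophenyl ring and a methoxymethyl group. H1-O6 and H3-C9 form, while H1-N1 and B3-H3 break. The C9-O6 link drops to a single bond.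

What would the transfer look like from the structures alone? The forecaster pictured the two hydrogens moving in one coupled event. It reasoned that the boron-hydrogen bond was the one most polarized toward its partner. Hydride delivery to C9 should lead, and the proton shift to O6 should lag.

How high would the barrier be? The forecaster judged that the aryl ring would conjugate with the carbonyl group and make C9 a poorer electrophile. It expected the para chlorine and the ether oxygen to offset part of that by inductive withdrawal. The forecaster argued that bringing two molecules together would add a large entropic penalty to the free energy barrier.

What about the lengths? The forecaster expected B3-H3 to be stretched well beyond its resting length, since hydride transfer should be advanced. It expected H1-N1 to be stretched less, since the proton should follow. The forecaster concluded that the transition state would be central, roughly midway between reactant and product.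

The height of the barrier comes up now. The level is ωB97M-V/def2-TZVP//B3LYP-D3(BJ)/def2-SVP in the gas phase and the energies are given in free energy (low modes after Grimme, 1 atm), unless something else is named; a barrier is counted from the separated molecules. For the reaction as a whole the calculation gives a -20.7 kcal/mol reaction energy in free energy (low modes after Grimme, 1 atm) between the separate, relaxed molecules of the two sides at ωB97M-V/def2-TZVP//B3LYP-D3(BJ)/def2-SVP in the gas phase. The climb comes out as a barrier of 16.2 kcal/mol in free energy (low modes after Grimme, 1 atm) above the separated molecules at ωB97M-V/def2-TZVP//B3LYP-D3(BJ)/def2-SVP in the gas phase. The blind forecast of 27.0 kcal/mol for the barrier in free energy (low modes after Grimme, 1 atm) above the separated molecules at ωB97M-V/def2-TZVP//B3LYP-D3(BJ)/def2-SVP in the gas phase came out 10.8 kcal/mol too high.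

What does it take to bring the two molecules into the shape of the transition state? The electronic distortion energy of partner B at B3LYP-D3(BJ)/def2-SVP in the gas phase, 13.9 kcal/mol, is smaller than that of partner A, 19.5 kcal/mol. Set beside these distortions stands an electronic interaction energy of -33.7 kcal/mol between the two distorted partners at the transition state at B3LYP-D3(BJ)/def2-SVP in the gas phase.

Which pairing of frontier orbitals has the narrower gap, and which way does charge go? The gap from the HOMO of partner B to the LUMO of partner A at B3LYP-D3(BJ)/def2-SVP, 7.1 eV, is larger than the gap from the HOMO of partner A to the LUMO of partner B at B3LYP-D3(BJ)/def2-SVP, 5.5 eV. Charges are IAO charges and bond orders are Wiberg bond orders in the IAO basis, at B3LYP-D3(BJ)/def2-SVP. Partner A has given up 0.27 e of charge at the transition state, and partner B has taken up 0.27 e of charge at the transition state.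

Now the bonds to the two travelling hydrogens. The path has a single stage. On the boron side the path starts from a B3-H3 distance of 1.23 Å at the reactant end of the path and comes to a B3-H3 distance of 1.36 Å at the transition state. The forecast of 1.40 Å for B3-H3 came out 0.04 Å too long, which counts as a hit. On the nitrogen side it starts from an H1-N1 distance of 1.04 Å at the reactant end of the path and comes to an H1-N1 distance of 1.15 Å at the transition state. The forecast of 1.20 Å for H1-N1 came out 0.05 Å too long, which counts as a hit. The two forming bonds show an H1-O6 distance of 1.36 Å and an H3-C9 distance of 1.41 Å.

How far has each bond come at that point? The bond order of H1-N1 at the transition state, 0.60, is larger than that of B3-H3, 0.53, and the bond order of H1-O6 at the transition state, 0.29, is smaller than that of H3-C9, 0.39. Beside these, the calculation has a bond order of 1.34 for C9-O6 at the transition state and a bond order of 0.91 for B3-N1. B3-H3 has covered 46% of the way to its product bond order, and H3-C9 has covered 43% of the way to its product bond order. H1-N1 has covered 28% of the way to its product bond order, and H1-O6 has covered 29% of the way to its product bond order. At the transition state, H1-N1 is less advanced than B3-H3. The four forming and breaking bonds have made 37% of their change in bond order on average at the transition state. The blind forecast that the transition state would be central does not hold: the transition state is early.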